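`CC1(C)C[C@](C)(C(N)=O)c2cn(-c3ccccc3)c([CH:6]=[O:3])c21.[RuH:5]<-1<-2<-3<-4<-5<-6(<-[cH]7[cH]5[cH]4[cH]3[cH]2[cH]71)[O]CC[NH:1]6C`

Hydrogen H5 on Ru5 and hydrogen H1 on N1 are the groups next to the metal, and the step sets them against an aldehyde: `CC1(C)C[C@](C)(C(N)=O)c2cn(-c3ccccc3)c([CH:6]=[O:3])c21.[RuH:5]<-1<-2<-3<-4<-5<-6(<-[cH]7[cH]5[cH]4[cH]3[cH]2[cH]71)[O]CC[NH:1]6C>>CC1(C)C[C@](C)(C(N)=O)c2cn(-c3ccccc3)c([CH2:6][OH:3])c21.[Ru:5]<-1<-2<-3<-4<-56([O]CC[N:1]6C)<-[cH]6[cH]5[cH]4[cH]3[cH]1[cH]26`. The step is the reduction of a carbonyl group by a ruthenium hydride and the amine bound beside it. The carbonyl group C6-O3 is an aldehyde on a pyrrole ring, whose nitrogen bears a phenyl group and which is fused to a five-membered carbon ring with methyl groups and a primary amide group. The neural network potential OrbMol v2 produced both geometries and energies. An arrow in the drawing shows a ligand atom that lends electrons to the metal, and neighbouring carbons with arrows are held side-on as one unit. At the start Ru5 carries benzene and an amino alkoxide; N1 and the alkoxide oxygen form a five-membered ring with Ru5. In the drawing C6-H5 and O3-H1 form, and Ru5-H5 and N1-H1 break. The two drawn molecules make up a single complex at the start and at the end.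

Does the hydride travel alone, or do both hydrogens pass in one stretch? The path runs through to the alcohol, and it is less sure that no ion pair, with the hydride alone moved, lies on the way behind a saddle point of its own. Which way round does the aldehyde meet the complex? The aromatic ring on C6 faces the ring ligand of Ru5, and the opposite arrangement was not computed. What can be said of the bonds before the step and after the step? No bond lengths are given for the start and the end, as too few were checked. How far has each hydrogen travelled at the transition state? At the saddle point the hydride lies nearer to carbon than to the metal but still bridges both, and the proton is on the move. At the transition state C6-H5 comes to 1.19 Å, and Ru5-H5 is 2.01 Å at the saddle. At the transition state N1-H1 measures 1.14 Å, and O3-H1 comes to 1.38 Å at the saddle. At the transition state the angle Ru5-H5-C6 comes to 148°, and the angle N1-H1-O3 is 171° in the transition structure. O3-C6 is 1.33 Å in the transition state, and at the transition state Ru5-N1 is 2.11 Å.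

OrbMol v2 approximates ωB97M-V/def2-TZVPD, and a small network trained at that level on similar steps corrected the electronic energies. The energies come last in this walk. The zero is the starting form, with gas-phase electronic energy. This step carries a barrier that comes to 15.2 kcal/mol. The barrier starts from one conformer and arrangement of the partners, and a lower one is not ruled out. The end lies 2.6 kcal/mol above the start, which leaves 12.6 kcal/mol for the reverse step. The electronic energies hold no zero-point energy, and a hydrogen moves in this step.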